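How high a barrier stands between an aryl radical and the alkene of the allyl group tied to its own ring?

The step as drawn: `C(=C\c1ccc(C(F)(C(F)F)F)cc1)/c1ccc(/C=C/c2ccc(C(F)(F)C(F)F)cc2)c(OC[CH:1]=[CH2:6])[c:5]1>>c1cc(/C=C/c2[c:5]3[C@@H:1]([CH2:6])COc3c(cc2)/C=C/c2ccc(C(F)(F)C(F)F)cc2)ccc1C(F)(F)C(F)F`

The reaction is a five-membered ring closure by an aryl radical on an allyl group.

Reading the structures: the radical centre is C5, a ring carbon with no hydrogen. One neighbour of C5 bears the ether oxygen; the other carries a vinyl arm ending in a fluoroalkyl-substituted benzene ring. The oxygen is tied through a methylene group to C1, and C1 is double-bonded to the terminal carbon C6. C1-C5 forms, and no bond breaks. C6-C1 becomes single. In the product the unpaired electron sits on C6, a methylene carbon outside the new ring. That ring holds five atoms, the oxygen among them.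

Two things to check. How far apart are C1 and C5 at the saddle? And does C6-C1 there look like the double bond of the reactant or the single bond of the product?

The saddle point shows C1-C5 at 2.32 Å at the saddle, alongside C6-C1 measuring 1.34 Å in the transition state. Set against these stand C6-C1 measuring 1.32 Å at the reactant end and C6-C1 measuring 1.48 Å at the path's product end. The new bond, for its part, has C1-C5 at 1.52 Å at the product end.

Now the energies: values are gas-phase free energy (298 K, 1 atm, low modes after Grimme), counted from the minimum at the start of the path. Behind the structures and energies stands OrbMol v2, which is a neural network potential.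

How high is the climb? The computation gives a 2.7 kcal/mol barrier for closing the ring. The barrier belongs to one initial conformer.

And where does the step end? Computed for this step is a reaction energy that comes to -32.8 kcal/mol from start to end of the path. The potential approximates ωB97M-V with def2-TZVPD.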